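`CC[C:5](C(=[OH+])[C:7](F)=[CH2:3])=[CH2:6]`

A fluorine atom sits on C7, an ethyl group sits on C5, and between these two carbons stands one unlabelled central carbon that carries a protonated carbonyl oxygen, as the drawing shows: `CC[C:5](C(=[OH+])[C:7](F)=[CH2:3])=[CH2:6]>>CC[C:5]1=C(O)[C+:7](F)[CH2:3][CH2:6]1`. As drawn, from left to right, this step is a Nazarov cyclisation.

The reactant, `[CH2:3]=[C:7](F)C(=[OH+])[C:5](=[CH2:6])CC`, is an open-chain cation with five carbons in a row: C3, C7, the central carbon, C5 and C6. The formal positive charge stands on the oxygen, which also bears a hydrogen. Two carbon-carbon double bonds flank the central carbon: C3 and C7 make up one, C5 and C6 the other. The outer ends of the chain, C3 and C6, are unsubstituted methylene carbons. Beyond its links within the chain, C7 carries the fluorine alone, and C5 carries the ethyl group alone. Both substituents therefore stand on the inner alkene carbons, each directly next to the central carbon, and neither stands on a carbon that takes part in the new bond.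

The one bond that forms is C3-C6, between the two methylene ends. C3-C7 drops to a single bond, and C5-C6 drops to a single bond in the same step. Nothing is cut here: every atom of the reactant stays attached to the neighbours it had. The product, `CC[C:5]1=C(O)[C+:7](F)[CH2:3][CH2:6]1`, has a five-membered carbon ring closed through C3-C6. In it, C5 keeps the ethyl group and has a double bond to the central carbon, which now bears a hydroxyl group, while C7 bears the fluorine and the formal positive charge.

On geometries from B3LYP-D3(BJ)/def2-SVP throughout: electronic energies in the gas phase, with barriers from the reactant at its lowest located minimum. Between B3LYP-D3(BJ)/def2-SVP and B3LYP-D3(BJ)/def2-TZVP this step's barrier moves by -0.3 kcal/mol: from 14.5 kcal/mol to 14.2 kcal/mol. Its class, 133 steps computed alike, has a median of -0.4 kcal/mol for that change, with eight of ten from -1.4 kcal/mol to +0.2 kcal/mol: this step lies inside that span. The class's median move, -0.4 kcal/mol, is small: what counts on a next step of this class computed alike is the allowance: the barrier at B3LYP-D3(BJ)/def2-SVP with the median added came within 1.0 kcal/mol of the barrier at B3LYP-D3(BJ)/def2-TZVP in eight of ten or more of these steps. For this step too the sum came within the allowance: 14.1 kcal/mol, 0.1 kcal/mol from its barrier at B3LYP-D3(BJ)/def2-TZVP; taken as it is, the barrier at B3LYP-D3(BJ)/def2-SVP misses that at B3LYP-D3(BJ)/def2-TZVP by 0.3 kcal/mol; this step is one of the 133 steps counted.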